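Which bonds have to be made and broken in `Fc1ccc(/[N:5]=[CH:1]/c2cccc(F)c2C(F)(F)F)cc1.O=[C:8]([C@@H]1CCC[N:9]1[C:2]1=[CH:3]CCCC1)[OH:11]>>O=[C:8]([C@@H]1CCC/[N+:9]1=[C:2]1/CCCC[C@H:3]1[C@@H:1](c1cccc(F)c1C(F)(F)F)[NH:5]c1ccc(F)cc1)[O-:11]`? C1-C3 forms, N5-H11 forms, and H11-O11 breaks. OrbMol v2, a neural network potential, gave the numbers.

As drawn, the step is an addition of a proline enamine to an imine.

C1 is the imine carbon of the substrate, bonded to N5. C3 belongs to the six-membered carbon ring of the cyclohexanone proline enamine, and C2, the other carbon of its double bond, carries N9. H11 is the acid hydrogen on O11. In the product C2-C3 drops to a single bond, N9-C2 rises to a double bond, and N5-C1 drops to a single bond. N9 there bears a formal positive charge and O11 a formal negative one, both within one molecule.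

How high is the barrier of this step? One saddle point stands between these structures, and several correct numbers can be quoted for it. Which kind of energy is meant, and from what zero is it counted?

Energies need a convention, and the scale is gas-phase electronic energy, and a barrier counts from the separated molecules, save where noted.

On this convention the step has a barrier of 1.6 kcal/mol, in electronic energy, above the separated molecules. Only one starting conformer was followed. The energy of the saddle point was lowered by three tenths of a kcal/mol, a correction fitted to DFT for this class.

What does the next kind of energy make of the same saddle point? Free energy brings a barrier of 18.5 kcal/mol, in free energy (Grimme, 1 atm), above the separated molecules.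

The standard state of a free energy names the concentration of each dissolved species to which that free energy refers. Does this choice move the number? The other standard state gives a barrier of 16.6 kcal/mol, in free energy (Grimme, 1 M), above the separated molecules.

There remains the zero of the count. Are the two reactants taken apart from one another, or held together as one unit? Counted from the complex of the two partners the barrier in electronic energy is 16.1 kcal/mol higher than counted from the separated molecules. The saddle point then shows a barrier of 17.7 kcal/mol, in electronic energy, above the complex of the two partners. Its free-energy counterpart is a barrier of 19.1 kcal/mol, in free energy (Grimme, 1 atm), above the complex of the two partners.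

Where does the step lead? The step has a -0.4 kcal/mol reaction energy, in electronic energy, between the minima at the two ends of the path. The potential's model is ωB97M-V/def2-TZVPD.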